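`CC[N+:6](=[CH2:4])[O-:9].N#C/[CH:5]=[CH:1]\C#N`

Student: Can you walk me through this step, from its structures to its reaction energy?

Tutor: Gladly. An ethyl group sits on N6 and a cyano group on each of C5 and C1, as the drawing shows: `CC[N+:6](=[CH2:4])[O-:9].N#C/[CH:5]=[CH:1]\C#N>>CC[N:6]1[CH2:4][C@H:5](C#N)[C@H:1](C#N)[O:9]1`. As drawn, from left to right, this step is a 1,3-dipolar cycloaddition of a nitrone to an alkene. On the left, `[CH2:4]=[N+:6]([O-:9])CC` is the nitrone: N6 bears a positive formal charge, O9 bears a negative one, and C4 is a methylene end with no substituent. The reacting ends of this molecule are C4 and O9, with N6 between them. Its partner, `N#C/[CH:5]=[CH:1]\C#N`, is the alkene, and its two cyano groups are drawn cis across the C5-C1 double bond. On the right stands one molecule, `CC[N:6]1[CH2:4][C@H:5](C#N)[C@H:1](C#N)[O:9]1`, with no formal charge on any atom. Two bonds form. C4-C5 is a new bond, joining the methylene end of the nitrone to one alkene carbon. O9-C1 is the other new bond, joining the oxygen to the second alkene carbon. C4-N6 drops to a single bond, and C5-C1 drops to a single bond. The new ring has five atoms: N6, C4, C5, C1 and O9. C4 is now a ring methylene, and C5 and C1 are drawn as stereocentres on the product side.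

Both reaction energies are taken between the separate, relaxed molecules of the two sides, the reactant side's energy being taken off the product side's; energies, geometries and harmonic frequencies alike come from B3LYP-D3(BJ)/def2-SVP, gas phase; throughout this class two molecules become one; each species counts as an ideal gas at 1 atm, 298.15 K. A correction of +16.3 kcal/mol leads from this step's reaction energy of -24.4 kcal/mol in electronic energy to -8.1 kcal/mol in free energy. The entropy term alone comes to +13.6 kcal/mol: the product is one molecule where two moved and turned freely, and that motion is now vibration; beside the entropy term stands +2.7 kcal/mol of zero-point energy and thermal enthalpy. Across all classes, over 22,021 computed steps in which two molecules become one (none larger than 28 non-hydrogen atoms), the median of the corrections is +18.1 kcal/mol and four in five fall between +16.1 kcal/mol and +19.7 kcal/mol; for a step whose class is not counted, that gives: electronic reaction energy plus 18.1 kcal/mol, margin 2.0 kcal/mol. That count is mostly of cycloadditions, though, and a whole class of any kind can lie outside its margin, often at about 15 kcal/mol. Set apart as this class, 493 counted steps show a median correction of +17.5 kcal/mol, with +16.6 kcal/mol to +18.5 kcal/mol for four in five; this step's own correction lies under that range. Knowing the class sharpens the estimate: add 17.5 kcal/mol to the electronic reaction energy of a further step to reach the one in free energy, margin 1.0 kcal/mol (how far that range reaches from its median); neither margin says how accurate a reaction energy is at this level: each measures the spread of the correction. Worked on this step, the rule by the count of molecules gives -6.3 kcal/mol; computed: -8.1 kcal/mol; 1.8 kcal/mol apart, inside the count's margin of 2.0 kcal/mol. The class's rule, worked likewise: -24.4 kcal/mol plus 17.5 kcal/mol gives -6.9 kcal/mol, 1.2 kcal/mol from the computed -8.1 kcal/mol, outside the class's margin of 1.0 kcal/mol; on this step the class's rule is the closer of the two.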